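The question: how high is the barrier of the step `COC[C:7]1=[CH:9][C@H:4]2[CH2:3][CH2:11][C@@H:6]1[C:5](C#N)=[C:2]2C#N>>COC[c:7]1[cH:9][cH:4][c:2](C#N)[c:5](C#N)[cH:6]1.[CH2:3]=[CH2:11]` at each of three levels of theory, and how large is the shift against the level of the geometry?

Two bonds have to break, C4-C3 and C6-C11, and no bond is made between atoms that were apart. C4 and C6 are the bridgeheads of the reactant, and three two-atom bridges join them: C3-C11, C9-C7 and C5-C2. The methoxymethyl group stands on C7, and a cyano group stands on each of C5 and C2. When the two bonds break, the bridge of C3 and C11 leaves: C11-C3 rises to a double bond, and the fragment is `C=C`. The six-membered ring of C4, C9, C7, C6, C5 and C2 remains and becomes the arene `COC[c:7]1[cH:9][cH:4][c:2](C#N)[c:5](C#N)[cH:6]1`. In it, C4-C9, C4-C2, C7-C6 and C6-C5, drawn single, gain double-bond character, and C9-C7 and C5-C2, drawn double, become ring bonds of the arene.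

The step drawn here, read from left to right, is a retro-Diels-Alder loss of an alkene from a bicyclooctadiene to an arene.

The saddle point and the minima on both sides were optimised at B3LYP-D3(BJ)/def2-SVP in the gas phase, and every other level here is a single point on those structures. Three questions stand open. How high is the barrier at the level of the optimisation? What do the two single points give for the same saddle point? How large is each shift?

Barriers are counted from the reactant at its lowest located minimum; unless something else is named they are given in electronic energy, in the gas phase, at B3LYP-D3(BJ)/def2-SVP. For the saddle point of this step, the calculation finds a barrier of 31.4 kcal/mol in electronic energy above the reactant at its lowest located minimum at B3LYP-D3(BJ)/def2-SVP in the gas phase. The two ends of the step come out with a reaction energy in electronic energy between the separate, relaxed molecules of the two sides at B3LYP-D3(BJ)/def2-SVP in the gas phase that comes to 5.0 kcal/mol.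

One single point yields a barrier of 34.1 kcal/mol in electronic energy above the reactant at its lowest located minimum at M06-2X/def2-TZVP//B3LYP-D3(BJ)/def2-SVP in the gas phase. For the two ends of the step, the same single point brings a reaction energy in electronic energy between the separate, relaxed molecules of the two sides at M06-2X/def2-TZVP//B3LYP-D3(BJ)/def2-SVP in the gas phase that comes to 4.4 kcal/mol. In electronic energy in the gas phase, the change from B3LYP-D3(BJ)/def2-SVP to M06-2X/def2-TZVP//B3LYP-D3(BJ)/def2-SVP raises the barrier, counted from the reactant at its lowest located minimum, by 2.7 kcal/mol.

The other single point yields a barrier of 40.3 kcal/mol in electronic energy above the reactant at its lowest located minimum at ωB97X-D/def2-SVP//B3LYP-D3(BJ)/def2-SVP in the gas phase. On the two ends of the step it delivers a reaction energy in electronic energy between the separate, relaxed molecules of the two sides at ωB97X-D/def2-SVP//B3LYP-D3(BJ)/def2-SVP in the gas phase that comes to 11.8 kcal/mol. In electronic energy in the gas phase, the change from B3LYP-D3(BJ)/def2-SVP to ωB97X-D/def2-SVP//B3LYP-D3(BJ)/def2-SVP raises the barrier, counted from the reactant at its lowest located minimum, by 8.9 kcal/mol.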